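Question: when `CC(C)(C)[N+:3](=[CH2:1])[O-:6]` adds to `Cl[C:7]#[CH:4]`, which of the two ways of closing the ring has which barrier, and what sets the two transition states apart?

Start with what the drawn structures show. In the first molecule, C1 is a methylene carbon doubly bonded to N3. N3 carries a formal positive charge, a tert-butyl group and the oxygen O6, which carries the formal negative charge. In the second molecule, C7 and C4 share a triple bond. C7 bears the chlorine atom and C4 bears a hydrogen atom. The three atoms C1, N3 and O6 can join the two alkyne carbons into a ring, and the alkyne can lie either way round.

That is the fork. On the substituted carbon at carbon path, C1-C7 forms and O6-C4 forms, which gives `CC(C)(C)[N:3]1[CH2:1][C:7](Cl)=[CH:4][O:6]1`. On the substituted carbon at oxygen path, C1-C4 forms and O6-C7 forms, which gives `CC(C)(C)[N:3]1[CH2:1][CH:4]=[C:7](Cl)[O:6]1`. On either path C1-N3 drops to a single bond, C4-C7 drops to a double bond, and the reacting atoms form a ring of five atoms at the transition state.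

What would one expect from the structures alone? The forecaster reasoned that the chlorine atom pulls density from C7 and also feeds lone-pair density into the triple bond, so that C4 should offer the larger frontier-orbital amplitude to C1. The forecaster thought that O6 should bond best to C7, the carbon it judged better able to bear partial positive character. The forecaster argued that the tert-butyl group on N3 lies next to C1, so that a chlorine atom brought up to C1 would find less room than one brought up to O6. It reasoned that a chlorine atom on the carbon attached to the ring oxygen should give the more stabilised product, and that part of this preference should reach the transition states. The forecaster expected that the substituted carbon at oxygen path would have the lower barrier, by a margin it guessed to be modest.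

Now the geometry of each saddle point. The optimised structure of the one path has lengths of 2.17 Å for C1-C7 and 2.17 Å for O6-C4 at the transition state of the substituted carbon at carbon path. The rival structure has lengths of 2.24 Å for C1-C4 and 2.13 Å for O6-C7 at the transition state of the substituted carbon at oxygen path. A word on definitions before the question of progress: the charges are IAO charges and the bond orders are of Wiberg's kind, in the IAO basis, at B3LYP-D3(BJ)/def2-SVP. By that measure, at the transition state of the substituted carbon at oxygen path, C1-C4 and O6-C7 are about equally far along. As for the position along the way, the transition state is early in both paths.

The energies need a convention: the level is ωB97M-V/def2-TZVP//B3LYP-D3(BJ)/def2-SVP in the gas phase and the energies are given in electronic energy, unless something else is named; a barrier is counted from the separated molecules. On which path has which barrier, the blind forecast that the substituted carbon at oxygen path would have the lower barrier holds: the barrier in electronic energy above the separated molecules at ωB97M-V/def2-TZVP//B3LYP-D3(BJ)/def2-SVP in the gas phase on the substituted carbon at oxygen path, 11.8 kcal/mol, is lower than that on the substituted carbon at carbon path, 13.1 kcal/mol. In the calculation, the barrier in electronic energy above the separated molecules at ωB97M-V/def2-TZVP//B3LYP-D3(BJ)/def2-SVP in the gas phase of the substituted carbon at oxygen path lies 1.3 kcal/mol below that of the substituted carbon at carbon path. The blind forecast of 2.0 kcal/mol for the gap by which the substituted carbon at oxygen path would lie below the other, both barriers taken in electronic energy above the separated molecules at ωB97M-V/def2-TZVP//B3LYP-D3(BJ)/def2-SVP in the gas phase, came out 0.7 kcal/mol too large, which counts as a hit. The computed verdict is that the substituted carbon at oxygen path is favoured over the substituted carbon at carbon path, of the paths computed.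

What distinguishes the two transition states? The calculation finds that the two paths are about the same in the charge on C1 and the charge on O6, all at the transition state. The alkyne carbons are where the charges can be set side by side. One transition state shows a charge of -0.15 e on C7 at the transition state of the substituted carbon at carbon path and a charge of -0.18 e on C4. Its rival shows a charge of -0.29 e on C4 at the transition state of the substituted carbon at oxygen path and a charge of -0.06 e on C7. For the two products, the reaction energy in electronic energy between the separate, relaxed molecules of the two sides at ωB97M-V/def2-TZVP//B3LYP-D3(BJ)/def2-SVP in the gas phase on the substituted carbon at oxygen path, -55.5 kcal/mol, is lower than that on the substituted carbon at carbon path, -54.1 kcal/mol. At the level of the geometries themselves, the barrier in electronic energy above the separated molecules at B3LYP-D3(BJ)/def2-SVP in the gas phase on the substituted carbon at carbon path, 8.2 kcal/mol, and that on the substituted carbon at oxygen path, 7.6 kcal/mol, are about the same.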